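Note to self: read the drawing before touching any energy. The step is `CCC/[CH:8]=[CH:6]\[CH2:9][O:1][C:3]#[N:4]>>CCC[C@H:8]([CH:6]=[CH2:9])[N:4]=[C:3]=[O:1]`. C8 carries the propyl chain and is double-bonded to C6. C9 is a methylene end, joined to C6 on one side and to O1 on the other. O1 carries the cyano group, with C3 triple-bonded to N4. Across the arrow, N4-C8 forms and O1-C9 breaks. C9-C6 rises to a double bond, C6-C8 drops to a single bond, C3-N4 drops to a double bond, and C3-O1 rises to a double bond. C3 then sits between N4 and O1 in an isocyanate group on C8, and C6 and C9 make up a vinyl group on that same carbon. At the transition state the reacting atoms form a ring of six atoms.

As drawn, from left to right, this step is a [3,3]-sigmatropic rearrangement of an allylic cyanate or thiocyanate to an isocyanate or isothiocyanate.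

Now the forecast, made from the structures alone. The forecaster reasoned that no intermediate would intervene and that the path would run in a single stage through one transition state. It judged that the isocyanate group would be much more stable than the cyanate group. A step with so large a driving force should have an early transition state that looks more like the reactant. The forecaster reasoned that the propyl group on C8 would retard the approach of N4. It also reasoned that O1-C9, at the methylene end, would be weak and would lengthen easily. The forecaster expected O1-C9 to be clearly stretched before N4-C8 became short. The forecaster thought that this step should run readily under mild conditions, and it guessed a figure for the barrier from that.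

Conventions for everything below: unless the sentence names something else, read every energy as electronic energy at B3LYP-D3(BJ)/def2-SVP in the gas phase and every barrier as measured from the minimum at the reactant end of the path. Likewise, the bond orders are of Wiberg's kind, in the IAO basis and the charges are IAO charges.

Now the path, with the eye on N4-C8 and O1-C9. Take those two bonds here: at 1% of the stretch of the path in which the bonds change, the electronic energy at B3LYP-D3(BJ)/def2-SVP in the gas phase is 6.8 kcal/mol above the minimum at the reactant end of the path, with N4-C8 at 2.80 Å (bond order 0.02), O1-C9 at 1.57 Å (0.76). The same pair again, N4-C8 and O1-C9, a stretch further on: at 29% of that stretch the energy is 14.6 kcal/mol, with N4-C8 at 2.48 Å (bond order 0.16), O1-C9 at 2.03 Å (0.35).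

Where does the transition state lie? The blind forecast that the transition state would be early holds: at the transition state the two forming and breaking bonds stand, on average, at 37% of their change in bond order; under 40% counts as early and over 60% as late, so it is early; the per cent of the stretch measures something else, the place on the way.

Do N4-C8 and O1-C9 change together or one after the other? The blind forecast that O1-C9 would change before N4-C8 along the path holds: along the path O1-C9 changes before N4-C8. O1-C9 has made half of its change by 24% of the stretch of the path in which the bonds change, and N4-C8 has made half of its change by 59% of that stretch.

On the shape of the energy profile, the blind forecast that the path would run in one stage holds: the path runs in one stage.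

For the climb itself the calculation has a barrier that comes to 18.7 kcal/mol in electronic energy above the minimum at the reactant end of the path at ωB97M-V/def2-TZVP//B3LYP-D3(BJ)/def2-SVP in the gas phase. Beside it stands a barrier that comes to 14.6 kcal/mol in electronic energy above the minimum at the reactant end of the path at B3LYP-D3(BJ)/def2-SVP in the gas phase. The blind forecast of 23.0 kcal/mol for the barrier in electronic energy above the minimum at the reactant end of the path at B3LYP-D3(BJ)/def2-SVP in the gas phase proved 8.4 kcal/mol too high.

The path goes on beyond the point at 29% of the stretch of the path in which the bonds change: the energy there is still 42.3 kcal/mol above the minimum at the product end of the path. The step as a whole comes out with a -27.7 kcal/mol reaction energy in electronic energy between the minima at the two ends of the path at B3LYP-D3(BJ)/def2-SVP in the gas phase.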